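When `C/[CH:7]=[CH:4]/[CH:3]=[CH:2]/Cl` meets `c1coc([CH:9]=[O:1])n1`, which bonds have to change, and how high is the barrier on each way through?

Two new single bonds have to be made, and the atoms can pair up in two ways. C9 can bond to C7 while O1 bonds to C2, or C9 can bond to C2 while O1 bonds to C7. In both pairings C9-O1 drops to a single bond, C7-C4 and C3-C2 drop to single bonds, and C4-C3 rises to a double bond. Now look at where the groups stand. C7 carries the methyl group, C2 carries the chlorine, and C9 carries the oxazole ring. With C7-C9 and C2-O1, the oxygen ends up on the carbon that bears chlorine. With C2-C9 and C7-O1, it ends up on the carbon that bears the methyl group. Every product is a ring of six atoms with O1 in it and C4-C3 as its double bond.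

Each pairing also comes in two forms, exo and endo. Path 2 is the exo way to `C[C@H:7]1[CH:4]=[CH:3][C@@H:2](Cl)[O:1][C@@H:9]1c1ncco1` and path 1 the endo way to `C[C@H:7]1[CH:4]=[CH:3][C@@H:2](Cl)[O:1][C@H:9]1c1ncco1`; both make C7-C9 and C2-O1. Path 3 is the endo way to `C[C@H:7]1[CH:4]=[CH:3][C@@H:2](Cl)[C@@H:9](c2ncco2)[O:1]1` and path 4 the exo way to `C[C@H:7]1[CH:4]=[CH:3][C@@H:2](Cl)[C@H:9](c2ncco2)[O:1]1`; both make C2-C9 and C7-O1.

That leaves four paths and three open questions. How far has each new bond come at each transition state? How high is each barrier? Does any one path stand clear of the rest?

At every transition state the reacting atoms form a ring of six atoms. To follow the new bonds we need lengths and bond orders, and the bond orders are of Wiberg's kind, in the IAO basis, at B3LYP-D3(BJ)/def2-SVP.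

Take path 2. The optimised structure has lengths of 2.12 Å for C7-C9 and 1.92 Å for C2-O1 at the transition state of path 2. In bond order, C7-C9 has made 44% of its change in bond order, and C2-O1 has made 39% of its change in bond order.

Path 1 makes the same two bonds in the endo form. Its computed structure has lengths of 2.04 Å for C7-C9 and 1.97 Å for C2-O1 at the transition state of path 1. Read by bond order, C7-C9 has made 48% of its change in bond order, and C2-O1 has made 37% of its change in bond order.

Now turn to the other pairing, starting with its endo form. The saddle point shows lengths of 2.09 Å for C2-C9 and 1.95 Å for C7-O1 at the transition state of path 3. Here C2-C9 has made 44% of its change in bond order, and C7-O1 has made 42% of its change in bond order.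

The exo form of that pairing remains. Its optimised structure has lengths of 2.18 Å for C2-C9 and 1.92 Å for C7-O1 at the transition state of path 4. In bond order, C2-C9 has made 39% of its change in bond order, and C7-O1 has made 43% of its change in bond order.

Across the four structures, the transition state is central in all four paths.

With the geometries in hand, we can turn to the heights. Energies are given in electronic energy at ωB97M-V/def2-TZVP//B3LYP-D3(BJ)/def2-SVP in the gas phase and a barrier is counted from the separated molecules, unless something else is named. For the four paths, in rising order of the barrier in electronic energy above the separated molecules at ωB97M-V/def2-TZVP//B3LYP-D3(BJ)/def2-SVP in the gas phase: path 3, 20.6 kcal/mol, and path 4, 21.5 kcal/mol, and path 1, 21.6 kcal/mol, about the same; path 2, 22.9 kcal/mol.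

Does one path stand clear of the rest? Take path 3 and path 4. The barrier in electronic energy above the separated molecules at ωB97M-V/def2-TZVP//B3LYP-D3(BJ)/def2-SVP in the gas phase of path 3 and that of path 4 lie 0.9 kcal/mol apart, which counts as about the same. Path 3 and path 4 lie too close to name a winner. Path 2 can be set beside path 3 as well: the barrier in electronic energy above the separated molecules at ωB97M-V/def2-TZVP//B3LYP-D3(BJ)/def2-SVP in the gas phase of path 3 lies 2.3 kcal/mol below that of path 2.

What do the new bonds look like at the two transition states of the second pairing? C2-C9 and C7-O1 are about equally far along at the transition state of path 3, and at the transition state of path 4, C7-O1 and C2-C9 are about equally far along.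

Last come the four reaction energies. In rising order of the reaction energy in electronic energy between the separate, relaxed molecules of the two sides at ωB97M-V/def2-TZVP//B3LYP-D3(BJ)/def2-SVP in the gas phase: path 2, -31.8 kcal/mol; path 1, -29.0 kcal/mol, and path 4, -28.8 kcal/mol, about the same; path 3, -27.7 kcal/mol.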